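Study note on one step: `FC(F)[CH2:9][OH:7].CC(C)(C)C[CH:1]=[O:4]>>FC(F)[CH:9]=[O:7].CC(C)(C)C[CH2:1][OH:4]`.

The forecaster thought at once of the difluoromethyl group beside C9. As drawn, from left to right, this step is an uncatalysed transfer of two hydrogens from an alcohol to a carbonyl group. Partner A is `[OH:7][CH2:9]C(F)F`, which bears C9, H7, O7 and H9, and partner B is `CC(C)(C)C[CH:1]=[O:4]`, which bears C1 and O4.

Reading the drawing: in partner A, C9 carries O7, H9 and the carbon with the two fluorines, and H7 is bonded to O7. In partner B, C1 is double-bonded to O4 and joined to a methylene group that carries a tert-butyl group. H9 has to go from C9 to C1, and H7 from O7 to O4. So H9-C9 and O7-H7 break, while H9-C1 and H7-O4 form. C9-O7 rises to a double bond and C1-O4 drops to a single bond.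

Now the forecaster's chain of reasoning, in short. The forecaster reasoned that the inductive pull of the difluoromethyl group would make the hydroxyl of partner A more acidic and help the proton half of the step. It argued that the same pull would take electron density from C9 and hurt the hydride half. The forecaster judged that losing H9 would leave C9 electron-poor and carbonyl-like, and that the neighbouring group should destabilize exactly that state. It concluded that the aldehyde forming from partner A would be a poor, destabilized carbonyl compound. Partner B should stay ordinary in the forecaster's view: an unactivated aldehyde would become an ordinary alcohol. The forecaster inferred that the step should be uphill in enthalpy, and that the transition state should sit late, closer to the product complex than to the reactant complex. It assumed that this uphill character would push the barrier above that of a thermoneutral double hydrogen transfer, and it guessed a value on those lines. The forecaster pictured H9-C9 considerably stretched at that late transition state, and it expected H7-O4 to be short, with H7 already largely moved across to O4. It guessed a length for each of the two bonds.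

Now the computed path. The setting, unless another is named: enthalpy, ωB97M-V/def2-TZVP//B3LYP-D3(BJ)/def2-SVP, the gas phase, with a barrier measured from the complex of the two partners. The saddle point has a single imaginary frequency of 1390i cm-1, and the path has a single stage. The step carries a 10.2 kcal/mol reaction energy between the minima at the two ends of the path, in enthalpy at ωB97M-V/def2-TZVP//B3LYP-D3(BJ)/def2-SVP in the gas phase.

Next, the height of the climb, with its spread over the functionals. The barrier in enthalpy above the complex of the two partners in the gas phase, always with the saddle point and the minima on both sides as optimised at B3LYP-D3(BJ)/def2-SVP, comes to 29.3 kcal/mol at B3LYP-D3(BJ)/def2-SVP, 33.9 kcal/mol at M06-2X/6-311+G(d,p), 33.1 kcal/mol at M06-2X/def2-TZVP, 33.4 kcal/mol at ωB97X-D/def2-TZVP and 34.5 kcal/mol at ωB97M-V/def2-TZVP. The blind forecast of 38.0 kcal/mol for the barrier in enthalpy above the complex of the two partners at ωB97M-V/def2-TZVP//B3LYP-D3(BJ)/def2-SVP in the gas phase came out 3.5 kcal/mol too high.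

On to the geometry, and to the carbon-hydrogen bond that breaks on partner A. The optimised path has H9-C9 measuring 1.11 Å at the reactant end of the path and H9-C9 measuring 1.33 Å at the transition state. The forecast of 1.38 Å for H9-C9 came out 0.05 Å too long, which counts as a hit.

Over at O4, the computed structures show H7-O4 measuring 0.97 Å at the product end of the path and H7-O4 measuring 1.14 Å at the transition state. The forecast of 1.12 Å for H7-O4 came out 0.02 Å too short, which counts as a hit. The remaining pair at the saddle point comes with H9-C1 measuring 1.35 Å and O7-H7 measuring 1.26 Å.

Next, the electrons and the cost of deforming the partners. Charges are IAO charges and bond orders are Wiberg bond orders in the IAO basis, at B3LYP-D3(BJ)/def2-SVP. Partner A has given up 0.15 e of charge at the transition state, and partner B has taken up 0.15 e of charge at the transition state. At C1 the calculation has C1 with a charge of 0.28 e at the reactant end of the path and C1 with a charge of 0.15 e at the transition state. As for the frontier orbitals, the gap from the HOMO of partner B to the LUMO of partner A at B3LYP-D3(BJ)/def2-SVP, 7.8 eV, is larger than the gap from the HOMO of partner A to the LUMO of partner B at B3LYP-D3(BJ)/def2-SVP, 7.1 eV. For the deformation of each partner, the electronic distortion energy of partner B at B3LYP-D3(BJ)/def2-SVP in the gas phase, 14.1 kcal/mol, is smaller than that of partner A, 57.2 kcal/mol. Against that stands an electronic interaction energy of -48.1 kcal/mol between the two distorted partners at the transition state at B3LYP-D3(BJ)/def2-SVP in the gas phase.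

Then the bond orders at the saddle point. The bond order of H9-C9 at the transition state, 0.47, is larger than that of O7-H7, 0.38. The bond order of H9-C1 at the transition state, 0.45, and that of H7-O4, 0.50, are about the same. The two carbon-oxygen bonds come out with a C9-O7 bond order of 1.34 at the transition state and a C1-O4 bond order of 1.28.

Last question: where the saddle point stands on the path. H9-C9 and H9-C1 are about equally far along at the transition state, and at the transition state, O7-H7 and H7-O4 are about equally far along. The four forming and breaking bonds have made 52% of their change in bond order on average at the transition state. The blind forecast that the transition state would be late does not hold: the transition state is central.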